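How high is the barrier of this step, and how long is the new bond at the saddle point?

Start with what the forecaster could see, and what it could not: it saw the structures, the bonds that change and what was asked, and it saw no number of the calculation. The step is drawn as `C(/C(=C/[CH:1]=[C:3](\[CH2:6])C(OC)=O)C)CC=C(C)C.[CH2:4]=[CH:9]C#N>>C(C/C(=C/[CH:1]=[C:3](/C(OC)=O)[CH2:6][CH2:4][CH:9]C#N)C)C=C(C)C`. What happens here is an addition of a carbon radical to an alkene with an acceptor group. Read the drawing slowly. C6 is the methylene end of the substrate and is joined to C3, which carries the ester group. C4 is the unsubstituted end of the acrylonitrile, and C9 carries the cyano group. The one bond that forms is C6-C4.

Now follow the forecaster's reasoning. The forecaster pictured the spin on C6, spread through C3 and C1 along the conjugated chain. The forecaster reasoned that C6 would attack C4 and place the new radical center on C9. It argued that trading an alkene pi bond for a carbon-carbon sigma bond should release energy, and that the cyano group should add further stabilization. The forecaster expected the attacking radical to give up extensive delocalization, and that loss should sharply reduce the driving force. Such a loss should also raise the barrier above that of a simple alkyl radical. The forecaster judged the polar match to be poor because the ester group should make the substrate less nucleophilic. Charge transfer should then offer only limited help. The forecaster also argued that the weak attraction between the partners would have to be lost at the transition state, which should add to the barrier. For the transition state, it expected a somewhat later position than for a reactive alkyl radical because the driving force should be reduced. The forecaster expected the forming bond to remain long, and it thought the loss of delocalization should tighten that bond slightly.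

Now to the calculation, and to the first half of your question. For everything below, gas-phase electronic energy is meant, counted from the complex of both partners. A neural network potential named OrbMol v2 yielded both geometries and energies. This step has an 11.8 kcal/mol barrier. The blind guess of 14.0 kcal/mol for the barrier was 2.2 kcal/mol too high. Beside that barrier stands a reaction energy that comes to -13.6 kcal/mol between the path's two minima. The start is one located arrangement of the partners, in one conformer, which need not be the lowest.

Then comes the geometry, beginning with the bonds next to the reacting atoms. The calculation finds C3-C6 measuring 1.36 Å in the path's first minimum, C3-C1 measuring 1.42 Å at the start of the path and C4-C9 measuring 1.33 Å at the path's reactant end. Opposite these stand C3-C6 measuring 1.50 Å in the path's last minimum, C3-C1 measuring 1.34 Å at the path's end and C4-C9 measuring 1.49 Å at the product end of the path. Between the two sets lie C3-C6 measuring 1.42 Å in the transition state, C3-C1 measuring 1.37 Å in the transition structure and C4-C9 measuring 1.37 Å at the saddle point.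

That leaves the second half of your question, the new bond, which appears with C6-C4 of length 1.55 Å in the path's last minimum. The saddle structure has C6-C4 of length 2.14 Å at the saddle point. The guess of 2.22 Å for C6-C4 turned out 0.08 Å too long. The potential was trained to match ωB97M-V/def2-TZVPD.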